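`CC(C)(c1ccccc1F)[C:4]#[CH:1].Cl[B:3](Cl)[Cl:8]>>CC(C)(c1ccccc1F)/[C:4](=[CH:1]/[Cl:8])[B:3](Cl)Cl`

`CC(C)(OC(F)(F)F)[C:4]#[CH:1].Cl[B:3](Cl)[Cl:8]>>CC(C)(OC(F)(F)F)/[C:4](=[CH:1]/[Cl:8])[B:3](Cl)Cl`

The pair shown is made of two reactions of a single class: from left to right as drawn, a haloboration of an alkyne, boron and the halogen adding to one side over four centres each time.

The single change between the two structures is one group, on the carbon bonded to C4: a 2-fluorophenyl ring in the 2-fluorophenyl member, a trifluoromethoxy group bonded through its oxygen in the trifluoromethoxy member. On the left-hand side of each reaction stand two separate molecules, a terminal alkyne and boron trichloride. In the alkyne, C4 and C1 share a triple bond and C1 carries the terminal hydrogen; in boron trichloride, B3 carries three chlorine atoms, one of them labelled Cl8. On the right-hand side stands one molecule, an alkene with a dichloroboryl group on C4 and Cl8 on C1. Two bonds form and one breaks, the same in both members: the right-hand side has C4-B3 and C1-Cl8, which the left-hand side lacks, and B3-Cl8 is gone. C4-C1 is drawn triple on the left-hand side and double on the right-hand side. The changed group stands on no atom whose bonds change. On the left-hand side its attachment atom, a ring carbon in the one member and oxygen in the other, lies two bonds from C4 and three from C1. On the right-hand side that atom lies two bonds from C4, three from C1, three from B3 and four from Cl8.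

The structures of reactants and products were optimised once, in the gas phase, and both media use them; two reaction energies within 1.0 kcal/mol of each other are too close to call; otherwise the more negative one is named as the lower; a reaction energy is, for both members, the difference between the separate, relaxed molecules of the two sides, left-hand side subtracted from right-hand side; the reaction energies compared are electronic ones, from the single level B3LYP-D3(BJ)/def2-SVP.

The reaction energies in the gas phase are -19.4 kcal/mol (the 2-fluorophenyl member) and -21.6 kcal/mol (the trifluoromethoxy member): the trifluoromethoxy member is lower in reaction energy by 2.2 kcal/mol.

In a conductor-like polarizable continuum model of acetonitrile the reaction energy of the 2-fluorophenyl member is -19.4 kcal/mol and that of the trifluoromethoxy member -20.2 kcal/mol: a difference of 0.8 kcal/mol, too close to call.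

The difference, the trifluoromethoxy member's reaction energy less the 2-fluorophenyl member's, is what a formal exchange would cost or give: the trifluoromethoxy member's reaction forwards together with the 2-fluorophenyl member's backwards.

As the medium changes, the 2-fluorophenyl member's reaction energy shifts by 0.0 kcal/mol, the trifluoromethoxy member's by +1.4 kcal/mol; with its sign, the difference is -2.2 kcal/mol before and -0.8 kcal/mol after the change, 1.4 kcal/mol apart.

For this class the count runs over 33 pairs, which draw on 38 reactions: 0.4 kcal/mol is the median size of a difference's change, 1.1 kcal/mol that of a reaction energy's shift; in eight pairs out of ten the change is 0.6 kcal/mol or less; ranking is possible in the gas phase for 23 pairs: in the conductor-like model of acetonitrile the ranking comes out the same in 22, opposite in none, too close to call in 1; this pair is part of that count.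

For a pair of the class that was not counted, no correction is applied: the difference in the gas phase is taken over in the conductor-like model of acetonitrile, and eight times out of ten that misses by 0.6 kcal/mol or less; the ranking is kept in 22 of 23 ranked pairs; single reaction energies are shifted at least twice as much, 1.1 kcal/mol against 0.4 kcal/mol in the median; whether the continuum model is right in itself, these counts do not say.

This pair's own difference changes by 1.4 kcal/mol between the two settings, outside the rule's 0.6 kcal/mol; the ranking that can be given in the gas phase, with the trifluoromethoxy member lower, is too close to call in the conductor-like model of acetonitrile.

How often such an estimate holds was counted on some computed cases of the class; for further cases it may hold less often.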